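`O=c1o[cH:9][cH:2][cH:5][cH:3]1.CC/[CH:8]=[CH:1]/[N+](=O)[O-]>>CC[C@H:8]1[C@H:9]2OC(=O)[C@H:3]([CH:5]=[CH:2]2)[C@@H:1]1[N+](=O)[O-]`

`O=c1o[cH:9][cH:2][cH:5][cH:3]1.CO/[CH:8]=[CH:1]/[N+](=O)[O-]>>CO[C@@H:8]1[C@@H:9]2OC(=O)[C@@H:3]([CH:5]=[CH:2]2)[C@H:1]1[N+](=O)[O-]`

As drawn, from left to right, either reaction is a Diels-Alder reaction of a 2-pyrone with an alkene.

One group is all that changes: the ethyl member has an ethyl group on C8, and the methoxy member has a methoxy group on C8, bound through its oxygen. C8 is itself a reacting atom, so the changed group stands directly on an atom that takes on a new bond. In both members the diene is the pyrone, a six-membered ring of one oxygen and five carbons, one of those carbons being a carbonyl carbon. The remaining ring atoms run C9, C2, C5, C3, with C9 on the ring oxygen and C3 on the carbonyl carbon. The alkene is a nitroalkene: C1 carries the nitro group, C8 the varied group, and each also has one hydrogen. Two bonds form, C3-C1 and C9-C8, and none breaks. C1-C8 drops to a single bond, as do C3-C5 and C2-C9, and C5-C2 rises to a double bond. Each product is a bridged bicyclic lactone. Its new carbon ring runs C1, C3, C5, C2, C9, C8, and the ring oxygen and carbonyl carbon form a bridge between C9 and C3. The nitro group stays on C1, the ethyl or methoxy group on C8.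

The zero of both barriers is the separated molecules; every barrier below is an electronic energy in the gas phase; one set of geometries, from B3LYP-D3(BJ)/def2-SVP, serves both levels; no lower barrier is named where the two lie within 1.0 kcal/mol. At M06-2X/def2-TZVP one finds a barrier of 18.6 kcal/mol for the ethyl member and of 23.4 kcal/mol for the methoxy member: the two lie 4.8 kcal/mol apart, and the ethyl member has the lower barrier. The ethyl member comes to a barrier of 18.6 kcal/mol at ωB97M-V/def2-TZVP, the methoxy member to one of 23.4 kcal/mol; the gap is 4.8 kcal/mol, and the lower barrier is the ethyl member's. Between M06-2X/def2-TZVP and ωB97M-V/def2-TZVP the two barriers move by 0.0 kcal/mol (the ethyl member) and 0.0 kcal/mol (the methoxy member): taken as the methoxy member's barrier less the ethyl member's, the gap is +4.8 kcal/mol before the change and after, the same to the tenth. Over 178 counted pairs, made of 125 reactions of this class, the median size of a barrier's move is 0.3 kcal/mol, that of a gap's move 0.2 kcal/mol; 0.4 kcal/mol or less is the move of eight gaps in ten; counted over the 123 pairs whose gap is called at M06-2X/def2-TZVP: the same order at ωB97M-V/def2-TZVP in 121, the other order in none, too close to call in 2; this pair is one of those counted. Turning to a further pair of the class, the gap at M06-2X/def2-TZVP carries over to ωB97M-V/def2-TZVP as it is, within 0.4 kcal/mol in eight cases of ten; against a gap's 0.2 kcal/mol, a barrier's own median move is 0.3 kcal/mol: more, but not twice as much; these numbers leave aside how near either level comes to the truth. For this pair the gap's move is 0.0 kcal/mol: within the 0.4 kcal/mol that covers eight cases of ten; and the order stands: the lower barrier is the ethyl member's at M06-2X/def2-TZVP and at ωB97M-V/def2-TZVP.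

How often such an estimate holds was counted on some computed cases of the class; for further cases it may hold less often.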